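`[CH:8]#[N+:2][O-:6].Fc1ccc([C:1](c2ccccc2)=[S:7])cc1`

The bonds change in a ring of five atoms, C8, N2, O6, C1 and S7, and the reaction has to be read off that ring: `[CH:8]#[N+:2][O-:6].Fc1ccc([C:1](c2ccccc2)=[S:7])cc1>>Fc1ccc([C@@:1]2(c3ccccc3)[O:6][N:2]=[CH:8][S:7]2)cc1`. As drawn, from left to right, this step is a 1,3-dipolar cycloaddition of a nitrile oxide to a thiocarbonyl group. On the left, C8 carries a hydrogen and a triple bond to N2, and N2 carries O6. In the other molecule, C1 carries a phenyl ring, a fluorophenyl ring and a double bond to S7. On the right, C8-S7 and O6-C1 are new bonds, S7-C1 drops to a single bond, and C8-N2 is drawn double where it was drawn triple.

What has to be known before anyone speaks of the barrier of this step? Which energy is meant: the bare electronic one, or one with vibrations and temperature in it? Counted from what: the two molecules apart, or the two lying together? One saddle point carries several numbers, and each needs its label.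

The convention comes first: unless something else is named, barriers are counted from the separated molecules and given in electronic energy, in the gas phase, at ωB97M-V/def2-TZVP//B3LYP-D3(BJ)/def2-SVP. The saddle point of this step then has a barrier that comes to 7.5 kcal/mol above the separated molecules, in electronic energy at ωB97M-V/def2-TZVP//B3LYP-D3(BJ)/def2-SVP in the gas phase. That figure holds the bare electronic energy alone. What happens once zero-point energy enters? The step then shows a barrier that comes to 8.3 kcal/mol above the separated molecules, in electronic energy with zero-point energy at ωB97M-V/def2-TZVP//B3LYP-D3(BJ)/def2-SVP in the gas phase.

Next in line is the enthalpy. The enthalpy of activation is the difference in enthalpy between the saddle point and the starting molecules. The calculation arrives at a barrier that comes to 7.7 kcal/mol above the separated molecules, in enthalpy at ωB97M-V/def2-TZVP//B3LYP-D3(BJ)/def2-SVP in the gas phase. Free energy is the next thing to ask for, and here the treatment has to be named. The plain harmonic treatment yields a barrier that comes to 19.1 kcal/mol above the separated molecules, in free energy (harmonic, 1 atm) at ωB97M-V/def2-TZVP//B3LYP-D3(BJ)/def2-SVP in the gas phase. What of the low modes? Treated after Grimme, they give a barrier that comes to 19.7 kcal/mol above the separated molecules, in free energy (low modes after Grimme, 1 atm) at ωB97M-V/def2-TZVP//B3LYP-D3(BJ)/def2-SVP in the gas phase. The standard state is still open. The other standard state brings a barrier that comes to 17.2 kcal/mol above the separated molecules, in free energy (harmonic, 1 M) at ωB97M-V/def2-TZVP//B3LYP-D3(BJ)/def2-SVP in the gas phase. With the low modes after Grimme it brings a barrier that comes to 17.8 kcal/mol above the separated molecules, in free energy (low modes after Grimme, 1 M) at ωB97M-V/def2-TZVP//B3LYP-D3(BJ)/def2-SVP in the gas phase.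

From where is all this counted? The minimum at the reactant end of the path is the complex of the two partners, a starting point of its own. Taken from there, the step has a barrier that comes to 12.9 kcal/mol above the complex of the two partners, in electronic energy at ωB97M-V/def2-TZVP//B3LYP-D3(BJ)/def2-SVP in the gas phase. The same zero carries a barrier that comes to 14.4 kcal/mol above the complex of the two partners, in free energy (low modes after Grimme, 1 M) at ωB97M-V/def2-TZVP//B3LYP-D3(BJ)/def2-SVP in the gas phase. How far apart do the two zeros lie? Counted from the complex of the two partners the barrier in electronic energy at B3LYP-D3(BJ)/def2-SVP in the gas phase is 7.1 kcal/mol higher than counted from the separated molecules. The depth of the complex is no sharp number here: in a double-zeta basis close partners borrow each other's basis functions, and that lowers both the complex and the transition state by a few kcal/mol against the separated molecules.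

Where does the step lead? The ring closes with a -26.0 kcal/mol reaction energy between the minima at the two ends of the path, in electronic energy at B3LYP-D3(BJ)/def2-SVP in the gas phase. The path ends with a -36.1 kcal/mol reaction energy between the minima at the two ends of the path, in electronic energy at ωB97M-V/def2-TZVP//B3LYP-D3(BJ)/def2-SVP in the gas phase.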